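The forecaster could see the two structures, the bonds that change, the level and the medium. It could see no energy, no length and no bond order of the calculation.

The drawn step is `COC(=O)C[N+:9](=[CH2:8])[O-:7].c1cncc([C:3]#[CH:1])c1>>COC(=O)C[N:9]1[CH2:8][CH:1]=[C:3](c2cccnc2)[O:7]1`.

The step drawn here, read from left to right, is a 1,3-dipolar cycloaddition of a nitrone to an alkyne.

Partner A is `[CH2:8]=[N+:9]([O-:7])CC(=O)OC`, which bears O7, C8 and N9, and partner B is `[CH:1]#[C:3]c1cccnc1`, which bears C1 and C3.

In partner A, C8 is the methylene end of the dipole, doubly bonded to N9. N9 also bears O7 and the methylene group of the ester side chain. In partner B, C1 is the terminal carbon of the triple bond, and C3 bears the pyridyl ring. C8-C1 forms and O7-C3 forms, so a ring of five atoms closes through N9. The drawn product has a single bond between C8 and N9 and a double bond between C1 and C3, with the pyridyl ring on C3, next to O7.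

What was the forecast? The forecaster reasoned that C8 would be the open end of the dipole and would bond readily to C1. It reasoned that the pyridyl ring on C3 would polarise the alkyne toward that same pairing. It thought the pi system of the alkyne would be hard to engage, and it guessed a figure for the barrier above the complex of the two partners. The forecaster guessed a length for each forming bond and expected C8-C1 to be the shorter. The forecaster concluded that the transition state would be central, since both bonds would still be stretched while the alkyne would already be bent.

What does the path look like? The path has a single stage, and its saddle point shows a single imaginary frequency of 394i cm-1.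

How long are the two new contacts there? The optimised structure has C8-C1 at 2.16 Å at the transition state. The forecast of 2.18 Å for C8-C1 turned out 0.02 Å too long, which counts as a hit. At the oxygen end the calculation has O7-C3 at 2.27 Å. The forecast of 2.32 Å for O7-C3 turned out 0.05 Å too long, which counts as a hit. For scale, the path ends with C8-C1 at 1.51 Å at the product end of the path and O7-C3 at 1.37 Å.

How far have the bonds come at the saddle point? The charges are IAO charges and the bond orders are of Wiberg's kind, in the IAO basis, at B3LYP-D3(BJ)/def2-SVP. The new bonds stand with C8-C1 with a bond order of 0.35 at the transition state and O7-C3 with a bond order of 0.24. Inside the partners the calculation has C8-N9 with a bond order of 1.39, C1-C3 with a bond order of 2.46 and N9-O7 with a bond order of 1.25. C8-C1 has made 34% of its change in bond order, and O7-C3 has made 23% of its change in bond order. The two forming bonds have made 29% of their change in bond order on average. The blind forecast that the transition state would be central does not hold: this is an early transition state. Along the path C8-C1 changes before O7-C3.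

Which frontier pair lies closer? The gap from the HOMO of partner A to the LUMO of partner B at B3LYP-D3(BJ)/def2-SVP, 4.6 eV, is smaller than the gap from the HOMO of partner B to the LUMO of partner A at B3LYP-D3(BJ)/def2-SVP, 6.2 eV. And which way does charge move? Partner A has given up 0.04 e of charge at the transition state, and partner B has taken up 0.04 e of charge at the transition state. Atom by atom, the methylene end of the dipole shows -0.27 e on C8 at the reactant end of the path and -0.19 e on C8 at the transition state. Its oxygen end shows -0.49 e on O7 at the reactant end of the path and -0.44 e on O7 at the transition state.

Now the energies. Unless the sentence names something else, read every energy as electronic energy at ωB97M-V/def2-TZVP on geometries from B3LYP-D3(BJ)/def2-SVP in the gas phase and every barrier as measured from the complex of the two partners. Reaching the saddle point costs each partner some distortion, and the electronic distortion energy of partner A at B3LYP-D3(BJ)/def2-SVP in the gas phase, 12.2 kcal/mol, is larger than that of partner B, 9.8 kcal/mol. Against that cost stands an electronic interaction energy of -18.9 kcal/mol between the two distorted partners at the transition state at B3LYP-D3(BJ)/def2-SVP in the gas phase. The step as a whole comes with a -50.1 kcal/mol reaction energy at ωB97M-V/def2-TZVP//B3LYP-D3(BJ)/def2-SVP in the gas phase, in electronic energy, between the minima at the two ends of the path.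

How high is the barrier? On the geometries optimised at B3LYP-D3(BJ)/def2-SVP, the saddle point's and those of the minima on both sides, the barrier in electronic energy above the complex of the two partners in the gas phase comes to 11.9 kcal/mol at B3LYP-D3(BJ)/def2-SVP, 12.6 kcal/mol at M06-2X/6-31G(d), 10.2 kcal/mol at PBE0-D3(BJ)/def2-SVP, 16.7 kcal/mol at ωB97X-D/def2-TZVP and 14.8 kcal/mol at ωB97M-V/def2-TZVP. The blind forecast of 16.0 kcal/mol for the barrier in electronic energy above the complex of the two partners at ωB97M-V/def2-TZVP//B3LYP-D3(BJ)/def2-SVP in the gas phase turned out 1.2 kcal/mol too high, which counts as a hit.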